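Draw the two reactions side by side and only one group differs. In `Cl[c:2]1[cH:4][cH:3][cH:8]o1` a chlorine sits on C2, and in `CC[c:2]1[cH:4][cH:3][cH:8]o1` an ethyl group sits on the same carbon. The partner in both is `[CH2:9]=[CH:5]C(N)=O`, with the amide on C5 and a methylene end at C9. The ring oxygen joins C2 to C8, which carries a hydrogen in both furans, and C3 and C4 complete the ring. C2-C5 and C8-C9 form as new bonds. C4-C3 rises to a double bond, and C2-C4, C3-C8 and C5-C9 each drops to a single bond. So the changed group stands directly on an atom that gains a bond, and C2 ends up holding its group, the ring oxygen, C4 and C5. The reacting atoms form a ring of six atoms at the transition state in each member, and the path followed is exo, with the amide carbonyl group s-cis to the reacting C5-C9 double bond.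

What does swapping chlorine for ethyl do to the barrier? The forecaster reasoned that C2 would take on some positive character at the transition state. The forecaster expected the ethyl group to stabilise that charge through a mild inductive push. It also expected ethyl to raise the frontier orbital of the furan, which would ease the reaction. The forecaster thought that chlorine could donate a lone pair toward C2, but that it would withdraw through the sigma framework. On balance chlorine should deactivate the furan slightly relative to an alkyl group, and it should stabilise the charge on C2 less well. The forecaster concluded that the ethyl member would have the lower barrier by a small but clear margin.

Energies are given in electronic energy at ωB97M-V/def2-TZVP//B3LYP-D3(BJ)/def2-SVP in the gas phase, unless something else is named, and a barrier is counted from the separated molecules. The blind forecast that the ethyl member would have the lower barrier holds: the barrier in electronic energy above the separated molecules at ωB97M-V/def2-TZVP//B3LYP-D3(BJ)/def2-SVP in the gas phase for the chloro member, 19.4 kcal/mol, is higher than that for the ethyl member, 18.0 kcal/mol. In the calculation, the barrier in electronic energy above the separated molecules at ωB97M-V/def2-TZVP//B3LYP-D3(BJ)/def2-SVP in the gas phase of the chloro member lies 1.4 kcal/mol above that of the ethyl member. On the size of that gap, the blind forecast of 1.5 kcal/mol for the gap by which the ethyl member would lie below the other, both barriers taken in electronic energy above the separated molecules at ωB97M-V/def2-TZVP//B3LYP-D3(BJ)/def2-SVP in the gas phase, came out 0.1 kcal/mol too large, which counts as a hit.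

Now the transition states, one bond at a time. Bond orders are Wiberg bond orders in the IAO basis and charges are IAO charges, at B3LYP-D3(BJ)/def2-SVP. The next bond to ask about is C2-C5, on the carbon that carries the changed group, and then C8-C9 at the other end of the furan. At the transition state of the chloro member, C2-C5 is less advanced than C8-C9. Turning to ethyl, C8-C9 is further along than C2-C5 at the transition state of the ethyl member. Side by side, the two members are about the same in the share of its change in bond order that C2-C5 has made, the share of its change in bond order that C8-C9 has made, the charge on C8 and the charge on C9, all at the transition state. Along the path, the transition state is central in both members.

Now the carbon that carries the changed group. The charge on C2 at the transition state of the chloro member, 0.16 e, is more negative than that at the transition state of the ethyl member, 0.23 e. At C5, the partner carbon, the computed structures carry -0.23 e on C5 at the transition state of the chloro member beside -0.25 e on C5 at the transition state of the ethyl member.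

Where the step ends, the reaction energy in electronic energy between the separate, relaxed molecules of the two sides at ωB97M-V/def2-TZVP//B3LYP-D3(BJ)/def2-SVP in the gas phase for the chloro member, -18.8 kcal/mol, is lower than that for the ethyl member, -16.9 kcal/mol. For a second reading of the two barriers, the barrier in electronic energy above the separated molecules at B3LYP-D3(BJ)/def2-SVP in the gas phase for the ethyl member, 14.2 kcal/mol, and that for the chloro member, 15.1 kcal/mol, are about the same.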